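Begin with me at the reactant end of the path, before any bond has started to change. What do you have in front of you? Two partners on the left of the arrow, one product on the right: `C/[N+:6]([CH2-:5])=[CH:2]\C#N.C1CC1[C:9]#[CH:4]>>C[N:6]1[CH2:5][C:9](C2CC2)=[CH:4][C@@H:2]1C#N`. As drawn, from left to right, this step is a 1,3-dipolar cycloaddition of an azomethine ylide to an alkyne.

Take the ylide `[CH2-:5]/[N+:6](C)=[CH:2]/C#N`. Its centre is N6, which carries the formal positive charge and has three neighbours: a methyl group, C5 and C2. C5 is a methylene end with the formal negative charge. C2 is joined to N6 by a double bond as drawn, and it holds one hydrogen and a cyano group. Now the alkyne `[CH:4]#[C:9]C1CC1`. Its triple bond runs between C4 and C9. C4 is the terminal carbon and holds one hydrogen, while C9 holds a cyclopropyl group.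

Which atom meets which? Read the labels. C2-C4 forms, and C5-C9 forms. Those are the two new bonds, and each outer carbon of the ylide takes one of them. C4-C9 drops to a double bond, and C2-N6 drops to a single bond. So one new bond joins the carbon with the cyano group to the alkyne carbon with the hydrogen, and the other joins the methylene end to the alkyne carbon with the cyclopropyl group.

What do you get? The product `C[N:6]1[CH2:5][C:9](C2CC2)=[CH:4][C@@H:2]1C#N`. Walk round its new ring and you count five atoms, one nitrogen and four carbons. In order they are N6, C5, C9, C4 and C2. The product is drawn with no formal charges.

What stands at the reacting atoms now? N6 still holds its methyl group, and C5 is a methylene group of the ring. C9 still holds the cyclopropyl group and has its double bond to C4, which still holds its hydrogen. C2 holds its hydrogen and the cyano group, and it is drawn as a stereocentre. The cyano group and the cyclopropyl group thus stand on ring carbons with C4 between them.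

How far a bond has come means the share that it has made of its change in Wiberg bond order between the path's two ends; energies are electronic, at B3LYP-D3(BJ)/def2-SVP, in the gas phase, counted from the complex of the two partners. The barrier comes to 7.4 kcal/mol, the reaction energy to -66.7 kcal/mol. The saddle point has C2-C4 at 2.44 Å (bond order 0.22) and C5-C9 at 2.36 Å (bond order 0.25). There the two forming bonds have come 23% of their way on the mean; in its class, 123 steps computed alike, the median is 21% and eight of ten lie between 15% and 23%: this step lies at the upper edge of that span, within a point of its end. Cut in two at their median reaction energy, -67.2 kcal/mol, these steps part so: the more downhill half has its saddle points at a median of 19%, the other half at 22%: in this class the bonds have come less far at the saddle points of the more downhill steps; this step is of the less downhill half. Beside two other classes computed alike, from the most downhill on, each with its median reaction energy and the median of how far the bonds have come at its saddle points: this step's own class, 123 steps: -67.2 kcal/mol, 21%; 37 steps of the kind a transfer of two hydrogens from formic acid to an imine, drawn as one step: -17.3 kcal/mol, 50%; 509 steps of the kind a Cope rearrangement: -2.0 kcal/mol, 49%. On a next step of this step's class allow for 6 points to either side of the class's median: eight of ten or more of its steps lie within that; less far the more downhill that next step is.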